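`c1(/C=C/c2[c:3]([O-:6])c(Cl)cc(Cl)c2)ccc(c(c1)Cl)Cl.[CH3:8][Cl:7]`

Notes to self, read off the drawing. In the substrate, O6 is the anionic oxygen on ring carbon C3. The two ring carbons next to C3 carry a chlorine and an alkene arm, and that arm ends in a second ring with two chlorines. In the chloromethane, C8 is a methyl carbon with Cl7 on it. The reaction as drawn: `c1(/C=C/c2[c:3]([O-:6])c(Cl)cc(Cl)c2)ccc(c(c1)Cl)Cl.[CH3:8][Cl:7]>>Clc1cc(Cl)cc([c:3]1[O:6][CH3:8])/C=C/c1ccc(Cl)c(Cl)c1.[Cl-:7]`.

As drawn, the step is an SN2 attack on an alkyl halide by an aryloxide.

One bond forms, O6-C8, and one breaks, C8-Cl7. In the product O6 bears C3 and C8, and Cl7 is a chloride ion. Note to self on terms: GFN2-xTB provided the Wiberg bond orders and the charges.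

The forecaster reasoned that the negative charge on O6 was spread into the ring and the conjugated arm. The forecaster argued that the ortho and para chlorines drew that charge further off. The forecaster judged this anion a poor nucleophile with a basicity close to that of chloride. The forecaster expected a step close to thermoneutral. The barrier should sit near the intrinsic value for exchange between two weakly basic anions. The transition state should be central. The C8-Cl7 bond should stretch less there than in the symmetric chloride exchange. The forecaster pictured a five-coordinate carbon with O6-C8 much longer than in the product.

Now the pictures. In the reactant, the calculation yields a C8-Cl7 length of 1.80 Å at the reactant end of the path. The product shows an O6-C8 length of 1.44 Å in the path's last minimum. The saddle point has lengths of 1.97 Å for O6-C8 and 2.27 Å for C8-Cl7 in the transition state. Concerning the bond to oxygen, the forecast of 1.95 Å for O6-C8 ended up 0.02 Å too short. The forecast of 2.20 Å for C8-Cl7 turned out 0.07 Å too short.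

How do the bonds look at the saddle point? The computed structure shows an O6-C8 bond order of 0.36 and a C8-Cl7 bond order of 0.51, beside an O6-C3 bond order of 1.34. Its geometry around the methyl carbon shows an angle O6-C8-Cl7 of 177° in the transition state.

Which partner gives electrons? The substrate has given up charge at the transition state, and the chloromethane has taken up charge at the transition state.

How high is the step?

The source of both energies and geometries is the neural network potential OrbMol v2.

The scale is gas-phase free energy (Grimme's treatment of low modes, at 298 K and 1 atm), from the two partners' complex, unless said otherwise. The climb comes out as a barrier of 22.0 kcal/mol. The blind guess of 22.0 kcal/mol for the barrier came out right to the printed digit. The path started from a single initial conformer. The potential was fitted to ωB97M-V in def2-TZVPD.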